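I list the bonds to make and break in `O=c1o[cH:7][cH:4][cH:8][cH:2]1.C/[CH:3]=[CH:5]/C=O>>C[C@H:3]1[C@H:7]2OC(=O)[C@H:2]([CH:8]=[CH:4]2)[C@@H:5]1C=O`: C2-C5 forms, C7-C3 forms, and nothing in the drawing comes apart. As drawn, from left to right, this step is a Diels-Alder reaction of a 2-pyrone with an alkene.

Now the double bonds. C5-C3 drops to a single bond. C4-C7 drops to a single bond. C2-C8 drops to a single bond. C8-C4 rises to a double bond. I check the product next. C2 and C7 stay joined through the ring oxygen and the carbonyl carbon. C3 keeps its methyl group. C5 keeps its aldehyde group.

That settles the structures, and I turn to the geometry. The saddle point and the minima on both sides were optimised at B3LYP-D3(BJ)/def2-SVP, and every other level below is a single point on those geometries. At the saddle point the shape is s-cis: the non-reacting carbonyl group on C5 has its oxygen on the same side of its bond to C5 as the double bond C5-C3.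

My questions are plain. How high is the barrier at the level of the geometry? What is the reaction energy there? How far do both numbers differ at the other levels?

What follows is electronic energy at B3LYP-D3(BJ)/def2-SVP in the gas phase, with each barrier counted from the separated molecules, wherever nothing else is named. The calculation gives a barrier of 14.5 kcal/mol at B3LYP-D3(BJ)/def2-SVP in the gas phase, in electronic energy, above the separated molecules. Between the two ends of the step stands a reaction energy of -21.2 kcal/mol at B3LYP-D3(BJ)/def2-SVP in the gas phase, in electronic energy, between the separate, relaxed molecules of the two sides. These two numbers are my reference.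

I take the same functional on the other basis set. What is the barrier now? The saddle point carries a barrier of 19.3 kcal/mol at B3LYP-D3(BJ)/def2-TZVP//B3LYP-D3(BJ)/def2-SVP in the gas phase, in electronic energy, above the separated molecules. The two ends are separated by a reaction energy of -13.9 kcal/mol at B3LYP-D3(BJ)/def2-TZVP//B3LYP-D3(BJ)/def2-SVP in the gas phase, in electronic energy, between the separate, relaxed molecules of the two sides. How far is that barrier from my reference? With B3LYP-D3(BJ)/def2-SVP as the reference, B3LYP-D3(BJ)/def2-TZVP//B3LYP-D3(BJ)/def2-SVP gives a barrier, counted from the separated molecules, that is 4.8 kcal/mol higher, in electronic energy in the gas phase.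

Next I keep the basis set of the reference and take another functional. Here the saddle point carries a barrier of 11.5 kcal/mol at PBE0-D3(BJ)/def2-SVP//B3LYP-D3(BJ)/def2-SVP in the gas phase, in electronic energy, above the separated molecules. The two ends are separated by a reaction energy of -31.6 kcal/mol at PBE0-D3(BJ)/def2-SVP//B3LYP-D3(BJ)/def2-SVP in the gas phase, in electronic energy, between the separate, relaxed molecules of the two sides. I write down the distance from the reference at once. With B3LYP-D3(BJ)/def2-SVP as the reference, PBE0-D3(BJ)/def2-SVP//B3LYP-D3(BJ)/def2-SVP gives a barrier, counted from the separated molecules, that is 3.0 kcal/mol lower, in electronic energy in the gas phase.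

One level remains, and it differs from the reference in both functional and basis set. What does it give on the same structures? I read off a barrier of 21.9 kcal/mol at ωB97X-D/def2-TZVP//B3LYP-D3(BJ)/def2-SVP in the gas phase, in electronic energy, above the separated molecules. For the two ends I note a reaction energy of -22.6 kcal/mol at ωB97X-D/def2-TZVP//B3LYP-D3(BJ)/def2-SVP in the gas phase, in electronic energy, between the separate, relaxed molecules of the two sides. That leaves the last distance to write down. With B3LYP-D3(BJ)/def2-SVP as the reference, ωB97X-D/def2-TZVP//B3LYP-D3(BJ)/def2-SVP gives a barrier, counted from the separated molecules, that is 7.4 kcal/mol higher, in electronic energy in the gas phase.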